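On seeing `CC/[CH:5]=[N+:3](/C)[CH2-:7].C1COC([C:4]#[CH:1])O1>>CC[C@@H:5]1[N:3](C)[CH2:7][CH:1]=[C:4]1C1OCCO1`, the forecaster reasoned that two pi bonds would be traded for two sigma bonds. As drawn, from left to right, this step is a 1,3-dipolar cycloaddition of an azomethine ylide to an alkyne. Partner A is `[CH2-:7]/[N+:3](C)=[CH:5]\CC`, which bears N3, C5 and C7, and partner B is `[CH:1]#[C:4]C1OCCO1`, which bears C1 and C4.

What can be read from the drawing alone? In partner A, N3 carries the formal positive charge and a methyl group, and it is double-bonded to C5, which bears the ethyl group. C7 is a methylene end with the formal negative charge. In partner B, C4 bears the ring with two oxygen atoms, and C1 is the terminal alkyne carbon. Two bonds form, C5-C4 and C7-C1. The product ring has five atoms, N3, C5, C4, C1 and C7, with a double bond left between C4 and C1, and the C5-N3 double bond drops to a single bond. The drawing settles that much and no more.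

Where along the path should the saddle point stand? The forecaster reasoned that the trade of bonds should make the step strongly exothermic and that the transition state should therefore lie early. It expected both new bonds to be still long there.

How high should the barrier be? The forecaster judged that a ylide without a stabilizing group would have a high-lying filled orbital. It reasoned that the acetal on C4 would activate the alkyne only weakly. The forecaster expected a moderate orbital gap and a barrier paid mostly in distortion.

Would the two new bonds be equal? The forecaster reasoned that C7 and C1 would pair freely as the two unsubstituted ends and that C7-C1 would be the shorter bond. It expected C5-C4 to be the longer one, between the ethyl group and the acetal.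

Each of these claims needs its own number. Here the level is ωB97M-V/def2-TZVP//B3LYP-D3(BJ)/def2-SVP in the gas phase, energies are told in free energy (harmonic, 1 M) and a barrier is measured from the complex of the two partners, save where something else is named. The frontier orbitals come first. The calculation places the HOMO of partner A at -4.1 eV at B3LYP-D3(BJ)/def2-SVP and the LUMO of partner A at 0.0 eV at B3LYP-D3(BJ)/def2-SVP. For partner B it has the HOMO of partner B at -7.3 eV at B3LYP-D3(BJ)/def2-SVP and the LUMO of partner B at 0.6 eV at B3LYP-D3(BJ)/def2-SVP. The gap from the HOMO of partner B to the LUMO of partner A at B3LYP-D3(BJ)/def2-SVP, 7.3 eV, is larger than the gap from the HOMO of partner A to the LUMO of partner B at B3LYP-D3(BJ)/def2-SVP, 4.7 eV.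

So how high is the climb? The computed path shows a barrier that comes to 5.9 kcal/mol in free energy (harmonic, 1 M) above the complex of the two partners at ωB97M-V/def2-TZVP//B3LYP-D3(BJ)/def2-SVP in the gas phase. The blind forecast of 14.0 kcal/mol for the barrier in free energy (harmonic, 1 M) above the complex of the two partners at ωB97M-V/def2-TZVP//B3LYP-D3(BJ)/def2-SVP in the gas phase proved 8.1 kcal/mol too high. The whole step comes with a reaction energy of -76.2 kcal/mol in free energy (harmonic, 1 M) between the minima at the two ends of the path at ωB97M-V/def2-TZVP//B3LYP-D3(BJ)/def2-SVP in the gas phase, and the path runs in one stage.

What do the two new bonds look like at the top of that climb? The optimised structure has a C5-C4 distance of 2.52 Å at the transition state. The forecast of 2.45 Å for C5-C4 proved 0.07 Å too short, which counts as a hit. The second new bond stands at a C7-C1 distance of 2.53 Å. The forecast of 2.20 Å for C7-C1 proved 0.33 Å too short. The path ends with a C5-C4 distance of 1.51 Å at the product end of the path and a C7-C1 distance of 1.50 Å.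

A distance is one measure, and a careful reader will want a second. Charges are IAO charges and bond orders are Wiberg bond orders in the IAO basis, at B3LYP-D3(BJ)/def2-SVP. How much bonding is there at the saddle point? The new bonds carry a bond order of 0.18 for C5-C4 at the transition state and a bond order of 0.21 for C7-C1. And the bonds of the old framework? There the same structure holds a bond order of 1.35 for C5-N3, a bond order of 2.64 for C4-C1 and a bond order of 1.33 for C7-N3.

Has charge moved between the molecules by then? Partner A has given up 0.16 e of charge at the transition state, and partner B has taken up 0.16 e of charge at the transition state.

One question remains, the position of the saddle point on the path. C5-C4 has made 16% of its change in bond order at the transition state, and C7-C1 has made 18% of its change in bond order. On average the two forming bonds stand at 17% of their change in bond order. The blind forecast that the transition state would be early holds: the saddle point is early.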